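I start with the ring of reacting atoms at the saddle point of `CC/[CH:6]=[N+:3](/C)[O-:2].C[C:1]#[C:9]C(F)F>>CC[C@H:6]1[N:3](C)[O:2][C:9](C(F)F)=[C:1]1C`: five atoms, C6, N3, O2, C9 and C1. As drawn, from left to right, this step is a 1,3-dipolar cycloaddition of a nitrone to an alkyne. Now the drawn structures, atom by atom. Two bonds form: C6-C1 and O2-C9. C6-N3 drops to a single bond. C1-C9 is drawn triple on the left and double on the right. C9 carries the difluoromethyl group, C1 the methyl group and C6 the ethyl group. I commit to that reading.

Next, the geometries. The saddle point and the minima on both sides were optimised at B3LYP-D3(BJ)/def2-SVP. Every other level is a single point on those structures. How high is the barrier? What does the reaction energy come to? How far does each number differ from level to level?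

The level is B3LYP-D3(BJ)/def2-SVP in the gas phase, the energies are given in electronic energy and a barrier is counted from the complex of the two partners, unless something else is named. That is the geometry's own level, and it is my reference. The calculation gives an 18.3 kcal/mol barrier at B3LYP-D3(BJ)/def2-SVP in the gas phase, in electronic energy, above the complex of the two partners. For the two ends of the path I write down a -38.6 kcal/mol reaction energy at B3LYP-D3(BJ)/def2-SVP in the gas phase, in electronic energy, between the minima at the two ends of the path.

Now the single points, one at a time. I begin with the two levels that share a basis set. One of them gives a 19.9 kcal/mol barrier at B3LYP/6-31G(d)//B3LYP-D3(BJ)/def2-SVP in the gas phase, in electronic energy, above the complex of the two partners. I note its ends as well: a -38.0 kcal/mol reaction energy at B3LYP/6-31G(d)//B3LYP-D3(BJ)/def2-SVP in the gas phase, in electronic energy, between the minima at the two ends of the path. I place that barrier beside my reference. With B3LYP-D3(BJ)/def2-SVP as the reference, B3LYP/6-31G(d)//B3LYP-D3(BJ)/def2-SVP gives a barrier, counted from the complex of the two partners, that is 1.6 kcal/mol higher, in electronic energy in the gas phase.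

The partner level on that basis set comes next, with a 17.4 kcal/mol barrier at B3LYP-D3(BJ)/6-31G(d)//B3LYP-D3(BJ)/def2-SVP in the gas phase, in electronic energy, above the complex of the two partners. For its ends I write down a -40.2 kcal/mol reaction energy at B3LYP-D3(BJ)/6-31G(d)//B3LYP-D3(BJ)/def2-SVP in the gas phase, in electronic energy, between the minima at the two ends of the path. Again I check the gap to my reference. With B3LYP-D3(BJ)/def2-SVP as the reference, B3LYP-D3(BJ)/6-31G(d)//B3LYP-D3(BJ)/def2-SVP moves the barrier, counted from the complex of the two partners, by no more than 0.9 kcal/mol, in electronic energy in the gas phase: the two values count as about the same.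

I move on to the next basis set. There I write down a 19.8 kcal/mol barrier at B3LYP-D3(BJ)/def2-TZVP//B3LYP-D3(BJ)/def2-SVP in the gas phase, in electronic energy, above the complex of the two partners. The ends of the path give a -33.5 kcal/mol reaction energy at B3LYP-D3(BJ)/def2-TZVP//B3LYP-D3(BJ)/def2-SVP in the gas phase, in electronic energy, between the minima at the two ends of the path. Same check once more. With B3LYP-D3(BJ)/def2-SVP as the reference, B3LYP-D3(BJ)/def2-TZVP//B3LYP-D3(BJ)/def2-SVP gives a barrier, counted from the complex of the two partners, that is 1.5 kcal/mol higher, in electronic energy in the gas phase.

One level remains, with a basis set of its own. I write down a 21.2 kcal/mol barrier at ωB97X-D/6-311+G(d,p)//B3LYP-D3(BJ)/def2-SVP in the gas phase, in electronic energy, above the complex of the two partners. Its ends give a -39.7 kcal/mol reaction energy at ωB97X-D/6-311+G(d,p)//B3LYP-D3(BJ)/def2-SVP in the gas phase, in electronic energy, between the minima at the two ends of the path. The check closes the round. With B3LYP-D3(BJ)/def2-SVP as the reference, ωB97X-D/6-311+G(d,p)//B3LYP-D3(BJ)/def2-SVP gives a barrier, counted from the complex of the two partners, that is 2.9 kcal/mol higher, in electronic energy in the gas phase.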